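The forecaster's first thought on seeing `[CH2:7]=[NH+:4][CH2-:8].CC(=O)O[CH:3]=[CH2:1]>>CC(=O)O[C@H:3]1[CH2:8][NH:4][CH2:7][CH2:1]1` was that the three-atom fragment would be a strong nucleophile with a high-lying filled orbital and that the alkene would be only a weak acceptor. As drawn, from left to right, this step is a 1,3-dipolar cycloaddition of an azomethine ylide to an alkene. For the names used below, partner A is `[CH2:7]=[NH+:4][CH2-:8]`, which bears N4, C7 and C8, and partner B is `[CH2:1]=[CH:3]OC(C)=O`, which bears C1 and C3.

Read off the drawing, partner A is a chain of three heavy atoms in which N4 stands between the carbons C7 and C8 and carries a formal positive charge, while C8 carries a formal negative charge. Partner B is an alkene whose carbon C3 bears the acetoxy group through oxygen and whose other carbon, C1, is a bare methylene end. The drawing joins C7 to C1 and C8 to C3, so a five-membered ring closes that holds N4, C7, C8, C1 and C3. C7-C1 and C8-C3 are the two bonds that form; C1-C3 drops to a single bond, and so does C7-N4.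

The forecaster reasoned that the acetoxy group would donate a little density through its oxygen into the double bond. It reasoned that conjugation with the carbonyl would blunt this donation. The forecaster concluded that the electronic match would be modest. It expected a barrier clearly above those of strongly polarized partners, and it expected that barrier to stay below those of unactivated alkene additions. To the forecaster, C1 would be the open end of the alkene and would carry its larger orbital coefficient. The forecaster expected C7-C1 to be the shorter and C8-C3 the longer of the two forming bonds at the transition state. The forecaster reasoned that two strong sigma bonds would form at the expense of two pi bonds and a delocalized charge, so the step should be strongly exothermic. The forecaster expected an early transition state for an unstabilized dipole in a strongly exothermic step, with both forming bonds still long.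

The calculation can now speak to these points one after the other. Its conventions come before any value: unless the sentence names something else, read every energy as enthalpy at ωB97M-V/def2-TZVP on geometries from B3LYP-D3(BJ)/def2-SVP in the gas phase and every barrier as measured from the complex of the two partners. The orbitals of the two molecules open this account. Partner A has the HOMO of partner A at -4.3 eV at B3LYP-D3(BJ)/def2-SVP and the LUMO of partner A at 0.1 eV at B3LYP-D3(BJ)/def2-SVP. Partner B has the HOMO of partner B at -7.0 eV at B3LYP-D3(BJ)/def2-SVP and the LUMO of partner B at -0.5 eV at B3LYP-D3(BJ)/def2-SVP. The gap from the HOMO of partner B to the LUMO of partner A at B3LYP-D3(BJ)/def2-SVP, 7.1 eV, is larger than the gap from the HOMO of partner A to the LUMO of partner B at B3LYP-D3(BJ)/def2-SVP, 3.9 eV.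

From the orbitals the account moves to the energy of the step as a whole. The drawn change of bonds carries a -63.4 kcal/mol reaction energy at ωB97M-V/def2-TZVP//B3LYP-D3(BJ)/def2-SVP in the gas phase, in enthalpy, between the minima at the two ends of the path. The height of the path is the next question. For the passage over the transition state, the calculation gives a 6.7 kcal/mol barrier at ωB97M-V/def2-TZVP//B3LYP-D3(BJ)/def2-SVP in the gas phase, in enthalpy, above the complex of the two partners. The blind forecast of 12.0 kcal/mol for the barrier in enthalpy above the complex of the two partners at ωB97M-V/def2-TZVP//B3LYP-D3(BJ)/def2-SVP in the gas phase came out 5.3 kcal/mol too high.

The geometry at that transition state comes next, beginning on the side of the bare methylene end. The optimised structure has C7-C1 at 2.51 Å at the transition state. On this distance, the forecast of 2.22 Å for C7-C1 came out 0.29 Å too short. Now the side that bears the acetoxy group. There the computed structure has C8-C3 at 2.49 Å. The forecast of 2.36 Å for C8-C3 came out 0.13 Å too short, which counts as a hit. C7-C1 at the transition state, 2.51 Å, and C8-C3, 2.49 Å, are about the same. For scale, the finished ring has C7-C1 at 1.55 Å at the product end of the path and C8-C3 at 1.56 Å.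

A second way of asking about the same structure goes through bond orders and charges. Here bond orders are Wiberg bond orders in the IAO basis and charges are IAO charges, at B3LYP-D3(BJ)/def2-SVP. Between the partners, partner A has given up 0.15 e of charge at the transition state, and partner B has taken up 0.15 e of charge at the transition state. For the bonds of the two partners, the saddle point shows a bond order of 1.38 for C7-N4 at the transition state, a bond order of 1.67 for C1-C3 and a bond order of 1.36 for N4-C8. The bond order of C7-C1 at the transition state, 0.24, and that of C8-C3, 0.23, are about the same. In terms of progress, C7-C1 has made 24% of its change in bond order at the transition state, and C8-C3 has made 24% of its change in bond order. C7-C1 and C8-C3 are about equally far along at the transition state. On average the two forming bonds stand at 24% of their change in bond order at the transition state. For the place of this transition state on the path, the blind forecast that the transition state would be early holds: this is an early transition state.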